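On the azide side of `N#CC[N:4]=[N+:1]=[N-:6].N#C[C:5](C#N)=[CH2:8]>>N#CC[N:4]1[N:1]=[N:6][C:5](C#N)(C#N)[CH2:8]1`, N4 carries the cyanomethyl group, and a methylene carbon stands between N4 and the cyano group. On the alkene side, C5 bears two cyano groups and C8 is a plain methylene end. The alkene `C=C(C#N)C#N` stays the same in all four members of the series.

What happens to these atoms? Two bonds form, N4-C8 and N6-C5, and C8-C5 and N4-N1 each drop to a single bond. The atoms N4, N1, N6, C5 and C8 end up in a ring of five atoms in the product `N#CCN1CC(C#N)(C#N)N=N1`. Every member makes the same two new bonds.

What differs from member to member? The group on N4. In `[N-:6]=[N+:1]=[N:4]c1cccc(F)c1` and `[N-:6]=[N+:1]=[N:4]c1cccc(Cl)c1`, N4 sits on a benzene ring with fluorine or chlorine meta to it. In `CSc1ccc([N:4]=[N+:1]=[N-:6])cc1`, the ring has a methylthio group para to N4. These three members share a ring carbon bonded directly to N4, and the cyanomethyl member has a saturated carbon there.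

Which member should react most easily? The forecaster reasoned that the two cyano groups would make the alkene electron-poor, and that the azide would play the nucleophilic part. Whatever raised the donor character of the azide should lower the barrier, and whatever pulled density away from it should raise the barrier. The sulfur lone pair of the 4-(methylthio)phenyl member was expected to feed density through the ring to N4, and that member should have the lowest barrier. The forecaster argued that a meta halogen could only withdraw density inductively, and that both halogen members should stand above the 4-(methylthio)phenyl member. Chlorine was expected to withdraw very slightly more than fluorine, and the 3-chlorophenyl member should sit just above the 3-fluorophenyl member. The forecaster argued that the cyanomethyl group had no aryl conjugation and carried a strong inductive acceptor close to N4, and that this member should have the highest barrier of the four.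

How high are the barriers? The level is ωB97M-V/def2-TZVP//B3LYP-D3(BJ)/def2-SVP in the gas phase, the energies are given in electronic energy and a barrier is counted from the separated molecules, unless something else is named. The question now is the sequence of the four members. The blind forecast that the barriers would rise in the order the 4-(methylthio)phenyl member, the 3-fluorophenyl member, the 3-chlorophenyl member and the cyanomethyl member holds as far as the calculation tells them apart: in rising order of the barrier in electronic energy above the separated molecules at ωB97M-V/def2-TZVP//B3LYP-D3(BJ)/def2-SVP in the gas phase: the 4-(methylthio)phenyl member, 14.5 kcal/mol; the 3-fluorophenyl member, 15.9 kcal/mol, and the 3-chlorophenyl member, 16.0 kcal/mol, and the cyanomethyl member, 16.1 kcal/mol, about the same. The spread comes to a range of 1.6 kcal/mol between the lowest and the highest value of the barrier in electronic energy above the separated molecules at ωB97M-V/def2-TZVP//B3LYP-D3(BJ)/def2-SVP in the gas phase in the series. A second measure of the spread is a range of 1.4 kcal/mol between the lowest and the highest value of the barrier in electronic energy above the separated molecules at B3LYP-D3(BJ)/def2-SVP in the gas phase in the series.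

Does the reaction energy move from member to member along with the barrier? In rising order of the reaction energy in electronic energy between the separate, relaxed molecules of the two sides at ωB97M-V/def2-TZVP//B3LYP-D3(BJ)/def2-SVP in the gas phase: the cyanomethyl member, -22.1 kcal/mol; the 4-(methylthio)phenyl member, -20.7 kcal/mol, and the 3-fluorophenyl member, -20.4 kcal/mol, and the 3-chlorophenyl member, -20.3 kcal/mol, about the same.

The next questions concern the transition state itself, and two terms need defining: by bond order is meant the Wiberg bond order in the IAO basis, by charge the IAO charge, at B3LYP-D3(BJ)/def2-SVP. The transition state is early in all four members.

How far have the new bonds come in each member? The two forming bonds have made 36% of their change in bond order on average at the transition state of the cyanomethyl member, and the two forming bonds have made 37% of their change in bond order on average at the transition state of the 3-fluorophenyl member. Likewise, the two forming bonds have made 37% of their change in bond order on average at the transition state of the 4-(methylthio)phenyl member, and the two forming bonds have made 37% of their change in bond order on average at the transition state of the 3-chlorophenyl member.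

How evenly do the two new bonds develop? The calculation finds a synchronicity of 0.71 at the transition state of the cyanomethyl member and a synchronicity of 0.71 at the transition state of the 3-fluorophenyl member. Beside these stand a synchronicity of 0.70 at the transition state of the 4-(methylthio)phenyl member and a synchronicity of 0.71 at the transition state of the 3-chlorophenyl member. N4-C8 is further along than N6-C5 at the transition state of the 4-(methylthio)phenyl member.

How long is the new bond at the dicyano carbon at this point? The optimised structures have N6-C5 measuring 2.40 Å at the transition state of the cyanomethyl member and N6-C5 measuring 2.38 Å at the transition state of the 3-fluorophenyl member. The other two show N6-C5 measuring 2.38 Å at the transition state of the 4-(methylthio)phenyl member and N6-C5 measuring 2.38 Å at the transition state of the 3-chlorophenyl member.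

What charge sits on the atom that bears the varied group? In rising order of the charge on N4 at the transition state: the cyanomethyl member, -0.17 e; the 3-chlorophenyl member, -0.13 e, and the 3-fluorophenyl member, -0.13 e, and the 4-(methylthio)phenyl member, -0.13 e, about the same.

And at the other end of the azide? The terminal nitrogen carries a charge of -0.07 e on N6 at the transition state of the cyanomethyl member and a charge of -0.09 e on N6 at the transition state of the 4-(methylthio)phenyl member. The two halogen members carry a charge of -0.08 e on N6 at the transition state of the 3-fluorophenyl member and a charge of -0.08 e on N6 at the transition state of the 3-chlorophenyl member.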